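`O=[N+]([O-])c1cccc([C:7]#[N+:2][O-:3])c1.C1[CH:4]=[CH:5]1`

Two bonds have to be made: C7-C4 forms and O3-C5 forms. They join the nitrile oxide `O=[N+]([O-])c1cccc([C:7]#[N+:2][O-:3])c1` to the alkene carbons of `[CH:5]1=[CH:4]C1`. In the drawn structures C7-N2 drops to a double bond and C4-C5 drops to a single bond. The product `O=[N+]([O-])c1cccc([C:7]2=[N:2][O:3][C@H:5]3C[C@@H:4]23)c1` holds a new ring built from C7, N2, O3, C5 and C4, which shares the C4-C5 edge with the three-membered carbon ring. At the transition state the reacting atoms form a ring of five atoms. The whole labelled change is `O=[N+]([O-])c1cccc([C:7]#[N+:2][O-:3])c1.C1[CH:4]=[CH:5]1>>O=[N+]([O-])c1cccc([C:7]2=[N:2][O:3][C@H:5]3C[C@@H:4]23)c1`.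

How high is the barrier of this step? Which kind of energy is meant, and from which starting point is it counted? One saddle point allows several correct answers, so a convention comes before any number. For what comes next, the level is ωB97M-V/def2-TZVP//B3LYP-D3(BJ)/def2-SVP in the gas phase and the energies are given in electronic energy, unless something else is named; a barrier is counted from the separated molecules. With that convention the calculation gives a barrier in electronic energy above the separated molecules at ωB97M-V/def2-TZVP//B3LYP-D3(BJ)/def2-SVP in the gas phase that comes to 8.9 kcal/mol.

The kind of energy is varied next, with the starting point kept. With the vibrational ground level included, the same saddle point has a barrier in electronic energy with zero-point energy above the separated molecules at ωB97M-V/def2-TZVP//B3LYP-D3(BJ)/def2-SVP in the gas phase that comes to 9.6 kcal/mol. The enthalpy of activation is the difference in heat content between the transition state and the chosen starting point, made up of the electronic energy, the zero-point energy and the thermal terms at the given temperature. Here it is a barrier in enthalpy above the separated molecules at ωB97M-V/def2-TZVP//B3LYP-D3(BJ)/def2-SVP in the gas phase that comes to 9.1 kcal/mol. The next kind of energy yields a barrier in free energy (harmonic, 1 atm) above the separated molecules at ωB97M-V/def2-TZVP//B3LYP-D3(BJ)/def2-SVP in the gas phase that comes to 21.1 kcal/mol. How are the low vibrational modes handled? With the other treatment the computed value is a barrier in free energy (low modes after Grimme, 1 atm) above the separated molecules at ωB97M-V/def2-TZVP//B3LYP-D3(BJ)/def2-SVP in the gas phase that comes to 21.7 kcal/mol. Which standard state applies? With the same treatment of the low modes and the other standard state, the result is a barrier in free energy (low modes after Grimme, 1 M) above the separated molecules at ωB97M-V/def2-TZVP//B3LYP-D3(BJ)/def2-SVP in the gas phase that comes to 19.8 kcal/mol.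

The second question concerns the starting point. The two partners form a complex on the way to the saddle point, and this complex is a zero of its own. Counted from it, the step has a barrier in electronic energy above the complex of the two partners at ωB97M-V/def2-TZVP//B3LYP-D3(BJ)/def2-SVP in the gas phase that comes to 13.4 kcal/mol. For the same zero, the optimised structures lead to a barrier in free energy (low modes after Grimme, 1 atm) above the complex of the two partners at ωB97M-V/def2-TZVP//B3LYP-D3(BJ)/def2-SVP in the gas phase that comes to 14.6 kcal/mol. How far apart do the two zeros lie at the level of the geometries? There, counted from the complex of the two partners the barrier in electronic energy at B3LYP-D3(BJ)/def2-SVP in the gas phase is 6.3 kcal/mol higher than counted from the separated molecules. Keep basis-set superposition in mind: with a double-zeta basis, partners that sit close use each other's basis functions, so the complex and the saddle point both come out a few kcal/mol too low relative to the separated molecules.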